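`O=c1[nH]nc(-c2[c:3]([c:8](c(F)cc2)[NH:6][C:5](=[O:4])[c:7]2[cH:2]c3c(nccc3)s2)C)cc1Nc1cc2n(CCN(C)C2)n1`

Beside the carbonyl C5, with O4 on it, we have C7 of a thiophene ring fused to a pyridine, and at the nitrogen N6 we have H6 and C8 of a benzene ring: `O=c1[nH]nc(-c2[c:3]([c:8](c(F)cc2)[NH:6][C:5](=[O:4])[c:7]2[cH:2]c3c(nccc3)s2)C)cc1Nc1cc2n(CCN(C)C2)n1`.

C8 sits between C3, which carries a methyl group, and a ring carbon that carries fluorine. Further round that benzene ring hangs a pyridazinone, which holds, through an amine nitrogen, a fused ring pair with a methylated amine.

What happens here is a rotation about the carbon-nitrogen bond of an N-aryl amide.

What holds the side of O4 as the amide turns? How far does C5-N6 stretch, and how far does N6 fold? What do the thiophene ring and the benzene ring do at their own bonds to the amide?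

OrbMol v2 (a neural network potential) gave both energies and geometries.

We begin with the sides of the carbonyl. The side of O4 is held by C8 at the start and by H6 at the end. The torsion angle O4-C5-N6-H6 goes from about -160° through 60° in the transition structure to about 0°. The torsion angle O4-C5-N6-C8 passes from about -5° through -66° at the saddle point to about -160°. At the transition state C8 and H6 straddle the carbonyl plane and lean toward O4.

Now we look along the turning bond itself and at the nitrogen. C5-N6 goes from 1.37 Å through 1.45 Å at the saddle to 1.37 Å. The sum of the three bond angles at N6 moves from 355° through about 335° at the saddle point to 357°. At the transition state C5-O4 stands at 1.20 Å; it is 1.21 Å at the start and 1.22 Å at the end.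

OrbMol v2 imitates ωB97M-V with def2-TZVPD.

The thiophene end comes next on the board. At the saddle point the departure from flat about C5-C7 comes to about 0°; it is about 20° at the start and about 15° at the end. On the benzene end we write the departure from flat about C8-N6 moves from about 60° through about 35° in the transition structure to about 55°. A turn about C8-N6 comes with the motion.

Now we turn to the energies.

Gas-phase electronic energy is meant, measured from the starting minimum.

We read a climb of 15.0 kcal/mol to the saddle point.

A single initial conformer lies behind the barrier.

The same profile gives a barrier of 11.9 kcal/mol for the way back. Counted from the start, the final form is 3.1 kcal/mol higher.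

Only one of the two paths over the top was computed.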